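`CC(=O)[C:8]#[N+:4][O-:6].C/[CH:2]=[N:5]/C`

An acetyl group sits on C8 of `CC(=O)[C:8]#[N+:4][O-:6]`, and a triple bond joins C8 to N4, which carries a positive formal charge and bears O6 with a negative formal charge. In the partner `C/[CH:2]=[N:5]/C`, C2 carries a methyl group and one hydrogen, N5 carries a methyl group, and a double bond joins C2 to N5. The reaction as drawn is `CC(=O)[C:8]#[N+:4][O-:6].C/[CH:2]=[N:5]/C>>CC(=O)[C:8]1=[N:4][O:6][C@H:2](C)[N:5]1C`.

The step drawn here, read from left to right, is a 1,3-dipolar cycloaddition of a nitrile oxide to an imine.

Set side by side, the two sides of the drawing show two new bonds, C8-N5 and O6-C2. N5-C2 drops to a single bond. C8-N4, drawn triple on the left, is drawn double on the right. The product holds a five-membered ring of C8, N4, O6, C2 and N5, with the acetyl group on C8, one methyl group on N5 and another on C2, which is drawn as a stereocentre.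

At the saddle point the reacting atoms form a ring of five atoms. That saddle point and the minima on both sides were optimised at B3LYP-D3(BJ)/def2-SVP, and every other level here is a single point on those geometries. How high is the barrier at each level, and how far apart do the levels stand for this one saddle point? What does each level say of the reaction energy? Barriers are counted from the separated molecules; unless something else is named they are given in electronic energy, in the gas phase, at B3LYP-D3(BJ)/def2-SVP.

The four other levels come in pairs, each pair with one functional and two basis sets. In the first pair, set against B3LYP-D3(BJ)/def2-SVP, M06-2X/6-311+G(d,p)//B3LYP-D3(BJ)/def2-SVP raises the barrier, counted from the separated molecules, by 3.8 kcal/mol, both in electronic energy in the gas phase. For its second member, set against B3LYP-D3(BJ)/def2-SVP, M06-2X/def2-TZVP//B3LYP-D3(BJ)/def2-SVP raises the barrier, counted from the separated molecules, by 6.4 kcal/mol, both in electronic energy in the gas phase. Turning to the other pair, set against B3LYP-D3(BJ)/def2-SVP, PBE0-D3(BJ)/def2-SVP//B3LYP-D3(BJ)/def2-SVP moves the barrier, counted from the separated molecules, by 0.4 kcal/mol, which counts as about the same, both in electronic energy in the gas phase. For the remaining level, set against B3LYP-D3(BJ)/def2-SVP, PBE0-D3(BJ)/def2-TZVP//B3LYP-D3(BJ)/def2-SVP raises the barrier, counted from the separated molecules, by 3.3 kcal/mol, both in electronic energy in the gas phase.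

What are the barriers themselves? With the saddle point and the minima on both sides kept as optimised at B3LYP-D3(BJ)/def2-SVP, the barrier in electronic energy above the separated molecules in the gas phase comes to 4.3 kcal/mol at B3LYP-D3(BJ)/def2-SVP, 8.1 kcal/mol at M06-2X/6-311+G(d,p), 10.7 kcal/mol at M06-2X/def2-TZVP, 4.7 kcal/mol at PBE0-D3(BJ)/def2-SVP and 7.6 kcal/mol at PBE0-D3(BJ)/def2-TZVP.

Now the whole step, from the reactants to the product. At the level of the geometries, the step has a reaction energy of -44.4 kcal/mol in electronic energy between the separate, relaxed molecules of the two sides at B3LYP-D3(BJ)/def2-SVP in the gas phase. The first of the pairs opens with a reaction energy of -48.8 kcal/mol in electronic energy between the separate, relaxed molecules of the two sides at M06-2X/6-311+G(d,p)//B3LYP-D3(BJ)/def2-SVP in the gas phase. Its second member has a reaction energy of -46.8 kcal/mol in electronic energy between the separate, relaxed molecules of the two sides at M06-2X/def2-TZVP//B3LYP-D3(BJ)/def2-SVP in the gas phase. In the other pair, next comes a reaction energy of -50.8 kcal/mol in electronic energy between the separate, relaxed molecules of the two sides at PBE0-D3(BJ)/def2-SVP//B3LYP-D3(BJ)/def2-SVP in the gas phase. The remaining level closes the series with a reaction energy of -46.5 kcal/mol in electronic energy between the separate, relaxed molecules of the two sides at PBE0-D3(BJ)/def2-TZVP//B3LYP-D3(BJ)/def2-SVP in the gas phase.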